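Notes on this step, `C[C:5]1=[C:9](c2cccc(C(F)(F)F)c2)[CH2:1]O[CH2:8]1>>C[c:5]1[c:9](-c2cccc(C(F)(F)F)c2)[cH:1]o[cH:8]1.[H][H]`: H1-H8 has to form, and H1-C1 and C8-H8 have to break. C1 and C8 are the two ring carbons joined to the ring oxygen, and each carries one of the hydrogens that leave. C9 bears the phenyl ring with the trifluoromethyl group, C5 bears the methyl group, and C5 and C9 share the double bond of the reactant. In the drawn product, C1-C9 and C5-C8 rise to double bonds and C9-C5 drops to a single bond. As drawn, from left to right, this step is a loss of dihydrogen from a five-membered ring (a 1,4-elimination across the ring).

Open questions: how high is the saddle point, and what happens to that number when I change what I count? Which kind of energy, which level, which medium?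

Convention for these notes: the level is ωB97M-V/def2-TZVP//B3LYP-D3(BJ)/def2-SVP in the gas phase and the energies are given in electronic energy, unless something else is named; a barrier is counted from the reactant at its lowest located minimum. The calculation arrives at a barrier of 54.1 kcal/mol in electronic energy above the reactant at its lowest located minimum at ωB97M-V/def2-TZVP//B3LYP-D3(BJ)/def2-SVP in the gas phase.

Now I walk through the kinds of energy, starting from that bare electronic number. Next comes a barrier of 49.5 kcal/mol in electronic energy with zero-point energy above the reactant at its lowest located minimum at ωB97M-V/def2-TZVP//B3LYP-D3(BJ)/def2-SVP in the gas phase. The enthalpy entry is a barrier of 49.0 kcal/mol in enthalpy above the reactant at its lowest located minimum at ωB97M-V/def2-TZVP//B3LYP-D3(BJ)/def2-SVP in the gas phase. Free energy brings a barrier of 50.7 kcal/mol in free energy (harmonic, 1 atm) above the reactant at its lowest located minimum at ωB97M-V/def2-TZVP//B3LYP-D3(BJ)/def2-SVP in the gas phase.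

The treatment of low modes after Grimme places each vibration's entropy between that of a harmonic oscillator and that of a free rotor, closer to the rotor the softer the vibration, while zero-point energy and enthalpy stay harmonic. Applied here, it yields a barrier of 50.3 kcal/mol in free energy (low modes after Grimme, 1 atm) above the reactant at its lowest located minimum at ωB97M-V/def2-TZVP//B3LYP-D3(BJ)/def2-SVP in the gas phase. The standard state is the last switch: one setting yields a barrier of 50.7 kcal/mol in free energy (harmonic, 1 M) above the reactant at its lowest located minimum at ωB97M-V/def2-TZVP//B3LYP-D3(BJ)/def2-SVP in the gas phase, and the low-mode version yields a barrier of 50.3 kcal/mol in free energy (low modes after Grimme, 1 M) above the reactant at its lowest located minimum at ωB97M-V/def2-TZVP//B3LYP-D3(BJ)/def2-SVP in the gas phase.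

Now the same geometries at other levels. With the saddle point and the minima on both sides kept as optimised at B3LYP-D3(BJ)/def2-SVP, the barrier in electronic energy above the reactant at its lowest located minimum in the gas phase comes to 51.1 kcal/mol at B3LYP-D3(BJ)/def2-SVP, 55.6 kcal/mol at B3LYP/6-31G(d), 55.8 kcal/mol at M06-2X/6-311+G(d,p), 55.8 kcal/mol at M06-2X/def2-TZVP and 54.1 kcal/mol at ωB97M-V/def2-TZVP. Against the level of the geometry, in electronic energy in the gas phase, the change from B3LYP-D3(BJ)/def2-SVP to B3LYP/6-31G(d)//B3LYP-D3(BJ)/def2-SVP raises the barrier, counted from the reactant at its lowest located minimum, by 4.4 kcal/mol. Beside that, in electronic energy in the gas phase, the change from B3LYP-D3(BJ)/def2-SVP to M06-2X/6-311+G(d,p)//B3LYP-D3(BJ)/def2-SVP raises the barrier, counted from the reactant at its lowest located minimum, by 4.6 kcal/mol. And for the triple-zeta entry, in electronic energy in the gas phase, the change from B3LYP-D3(BJ)/def2-SVP to M06-2X/def2-TZVP//B3LYP-D3(BJ)/def2-SVP raises the barrier, counted from the reactant at its lowest located minimum, by 4.6 kcal/mol.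

Last come the continuum models of solvent. Going from the gas phase to a conductor-like polarizable continuum model of acetonitrile at B3LYP-D3(BJ)/def2-SVP, in electronic energy, moves the barrier, counted from the reactant at its lowest located minimum, by 0.3 kcal/mol, which counts as about the same. With the other model of that solvent, going from the gas phase to the SMD (solvation model based on density) continuum model of acetonitrile at B3LYP-D3(BJ)/def2-SVP, in electronic energy, moves the barrier, counted from the reactant at its lowest located minimum, by 0.3 kcal/mol, which counts as about the same. For the second solvent, going from the gas phase to a conductor-like polarizable continuum model of toluene at B3LYP-D3(BJ)/def2-SVP, in electronic energy, moves the barrier, counted from the reactant at its lowest located minimum, by 0.1 kcal/mol, which counts as about the same. Its other model completes the set: going from the gas phase to the SMD (solvation model based on density) continuum model of toluene at B3LYP-D3(BJ)/def2-SVP, in electronic energy, moves the barrier, counted from the reactant at its lowest located minimum, by 0.4 kcal/mol, which counts as about the same.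

Where does the step lead? The step has a reaction energy in electronic energy between the minima at the two ends of the path at ωB97M-V/def2-TZVP//B3LYP-D3(BJ)/def2-SVP in the gas phase that comes to 14.6 kcal/mol. It also has a reaction energy in electronic energy between the minima at the two ends of the path at B3LYP-D3(BJ)/def2-SVP in the gas phase that comes to 13.1 kcal/mol.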